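At the reactant end of the path there are two separate molecules on the bench, and five atoms to keep an eye on. One partner is `C/[N:3]=[N+:2](\C)[N-:1]c1c(F)c(F)c(F)c(F)c1F`, a chain of three nitrogens. N1 carries the pentafluorophenyl ring and the formal negative charge. N2, in the middle, carries a methyl group and the formal positive charge. N3 carries the other methyl group and is drawn double to N2. The other partner is the small alkyne `Br[C:4]#[CH:7]`, with bromine on C4 and hydrogen on C7.

The whole step as drawn is `C/[N:3]=[N+:2](\C)[N-:1]c1c(F)c(F)c(F)c(F)c1F.Br[C:4]#[CH:7]>>C[N:3]1[N:2](C)[N:1](c2c(F)c(F)c(F)c(F)c2F)[C:4](Br)=[CH:7]1`. The step drawn here, read from left to right, is a 1,3-dipolar cycloaddition of an azimine to an alkyne.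

The drawing tells us what has to happen. Two bonds form, N3-C7 and N1-C4. Each end of the nitrogen chain picks up one alkyne carbon, so a ring closes, and that ring holds N1, N2, N3, C7 and C4. N3-N2 drops to a single bond, and C7-C4 goes from a triple bond to a double bond. The alkyne has two different ends, so the pairing counts for anyone making this ring: the drawing joins N3 to the carbon with the hydrogen, and N1 to the carbon with the bromine. The bromine stays on C4, the five fluorines stay on their ring, and both methyl groups stay on their nitrogens.

Now for the numbers. Throughout, the level is B3LYP-D3(BJ)/def2-SVP in the gas phase and the energies are given in electronic energy, unless something else is named; a barrier is counted from the complex of the two partners. Also, the bond orders are of Wiberg's kind, in the IAO basis.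

Look at N3 and C7, and at N1 and C4, on the climb: 26% into the stretch of the path in which the bonds change, the electronic energy at B3LYP-D3(BJ)/def2-SVP in the gas phase stands at 17.5 kcal/mol above the complex of the two partners; N3-C7 is 2.12 Å long (bond order 0.26), N1-C4 is 2.61 Å long (0.14).

Where does the transition state lie? The transition state lies at 36% of the stretch of the path in which the bonds change.

How high is that point? The calculation puts it at a barrier of 18.7 kcal/mol in electronic energy above the complex of the two partners at B3LYP-D3(BJ)/def2-SVP in the gas phase. Beside it stands a barrier of 23.8 kcal/mol in electronic energy above the complex of the two partners at ωB97M-V/def2-TZVP//B3LYP-D3(BJ)/def2-SVP in the gas phase.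

How far have the bond changes come there? Judged by how far the bond changes have come at the transition state, 30% on average (under 40% early, over 60% late), the transition state is early; the per cent of the stretch says where it lies on the way, which is another measure.

Which of the two new bonds has come further at that point? N3-C7 is further along than N1-C4 at the transition state.

Do the two new bonds change together or one after the other? Along the path N3-C7 changes before N1-C4. In numbers, N3-C7 is half changed at 42% of the stretch of the path in which the bonds change, and N1-C4 is half changed at 67% of that stretch. Along the path the bonds change in one stage.

Go back to the same two pairs of atoms, N3 with C7 and N1 with C4, on the far side of the barrier: 99% into the stretch of the path in which the bonds change, the electronic energy at B3LYP-D3(BJ)/def2-SVP in the gas phase stands at 25.0 kcal/mol below the complex of the two partners; N3-C7 is 1.41 Å long (bond order 1.12), N1-C4 is 1.67 Å long (0.85). At 99% of that stretch the path is not yet at its end: the energy there lies 26.8 kcal/mol above the minimum at the product end of the path. Overall the step has a reaction energy of -51.8 kcal/mol in electronic energy between the minima at the two ends of the path at B3LYP-D3(BJ)/def2-SVP in the gas phase.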